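I start with the drawn structures: `COc1ccc([S@@:1](=O)[O:6][CH2:5][C:7](Cl)=[CH2:9])cc1>>COc1ccc([S:1](=O)([CH2:9][C:7](Cl)=[CH2:5])=[O:6])cc1`. On the left, sulfur S1 carries an aryl ring with a methoxy group, an oxo oxygen and O6. O6 is bonded to the methylene C5. C5 is joined to C7, which bears the chlorine. C7 is double-bonded to the terminal methylene C9. On the right, C9 is bonded to S1, and C5 is the terminal methylene.

The step drawn here, read from left to right, is a [2,3] rearrangement of an allyl sulfinate to an allyl sulfone.

Now the bonds. C9-S1 forms. C5-O6 breaks. C7-C5 rises to a double bond, C9-C7 drops to a single bond, and O6-S1 rises to a double bond. At the saddle point the reacting atoms form a ring of five atoms.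

I take that saddle point and the minima on both sides as optimised at B3LYP-D3(BJ)/def2-SVP. Every other level is a single point on those geometries. How high is the barrier at each level? What is the reaction energy at each? How far does each barrier lie from the value at the geometry's own level?

Energies are given in electronic energy at B3LYP-D3(BJ)/def2-SVP in the gas phase and a barrier is counted from the reactant at its lowest located minimum, unless something else is named. I begin with the geometry's own level, where the calculation finds a 37.6 kcal/mol barrier in electronic energy above the reactant at its lowest located minimum at B3LYP-D3(BJ)/def2-SVP in the gas phase. That is my reference. Now I take the four single points one by one. The first brings a 35.6 kcal/mol barrier in electronic energy above the reactant at its lowest located minimum at B3LYP-D3(BJ)/6-31G(d)//B3LYP-D3(BJ)/def2-SVP in the gas phase. The second, as computed, comes to a 44.2 kcal/mol barrier in electronic energy above the reactant at its lowest located minimum at M06-2X/6-31G(d)//B3LYP-D3(BJ)/def2-SVP in the gas phase. For the third I write down a 41.7 kcal/mol barrier in electronic energy above the reactant at its lowest located minimum at ωB97X-D/6-311+G(d,p)//B3LYP-D3(BJ)/def2-SVP in the gas phase. The fourth has a 38.5 kcal/mol barrier in electronic energy above the reactant at its lowest located minimum at ωB97M-V/def2-TZVP//B3LYP-D3(BJ)/def2-SVP in the gas phase.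

Now the reaction energies, in the same order. The geometry's own level has a 4.0 kcal/mol reaction energy in electronic energy between the reactant and the product, each at its lowest located minimum at B3LYP-D3(BJ)/def2-SVP in the gas phase. The first single point brings a 0.0 kcal/mol reaction energy in electronic energy between the reactant and the product, each at its lowest located minimum at B3LYP-D3(BJ)/6-31G(d)//B3LYP-D3(BJ)/def2-SVP in the gas phase. I note for the second a 1.7 kcal/mol reaction energy in electronic energy between the reactant and the product, each at its lowest located minimum at M06-2X/6-31G(d)//B3LYP-D3(BJ)/def2-SVP in the gas phase. The third comes to a -1.0 kcal/mol reaction energy in electronic energy between the reactant and the product, each at its lowest located minimum at ωB97X-D/6-311+G(d,p)//B3LYP-D3(BJ)/def2-SVP in the gas phase. The fourth has a -10.5 kcal/mol reaction energy in electronic energy between the reactant and the product, each at its lowest located minimum at ωB97M-V/def2-TZVP//B3LYP-D3(BJ)/def2-SVP in the gas phase.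

That leaves the last question. I go back to the barriers and hold each single point against my reference, keeping the order. In electronic energy in the gas phase, the change from B3LYP-D3(BJ)/def2-SVP to B3LYP-D3(BJ)/6-31G(d)//B3LYP-D3(BJ)/def2-SVP lowers the barrier, counted from the reactant at its lowest located minimum, by 2.0 kcal/mol. Now the second. In electronic energy in the gas phase, the change from B3LYP-D3(BJ)/def2-SVP to M06-2X/6-31G(d)//B3LYP-D3(BJ)/def2-SVP raises the barrier, counted from the reactant at its lowest located minimum, by 6.6 kcal/mol. On to the third. In electronic energy in the gas phase, the change from B3LYP-D3(BJ)/def2-SVP to ωB97X-D/6-311+G(d,p)//B3LYP-D3(BJ)/def2-SVP raises the barrier, counted from the reactant at its lowest located minimum, by 4.1 kcal/mol. I finish with the fourth. In electronic energy in the gas phase, the change from B3LYP-D3(BJ)/def2-SVP to ωB97M-V/def2-TZVP//B3LYP-D3(BJ)/def2-SVP moves the barrier, counted from the reactant at its lowest located minimum, by 0.9 kcal/mol: the two values count as about the same.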